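The cyclopropyl member: `C1CC1[N+:1](=[CH2:10])[CH-:9]/[CH:2]=[CH:4]\[CH3:3]>>C1CC1[N:1]([CH3:10])/[CH:9]=[CH:2]\[CH:4]=[CH2:3]`. The 3-pyridyl member: `c1cncc([N+:1](=[CH2:10])[CH-:9]/[CH:2]=[CH:4]\[CH3:3])c1>>c1cncc([N:1]([CH3:10])/[CH:9]=[CH:2]\[CH:4]=[CH2:3])c1`. The two reactions shown share their class: either one, taken from left to right as drawn, is a [1,6] shift of hydrogen from a methyl group, cis to the dipole on the far carbon of the vinyl group, to the methylene end of a vinyl azomethine ylide, giving an N-methyl-1-aminodiene.

Both members share one reacting chain, C10, N1, C9, C2, C4 and C3, with H3 on C3. On the left-hand side of each reaction, N1 carries a formal positive charge and C9 a formal negative charge, C10 is a methylene carbon, and C3 is a methyl carbon. On the right-hand side, the formal charges are gone, C10 is a methyl carbon, and C3 is the methylene end of a diene that also contains C4, C2 and C9. H3-C10 forms and H3-C3 breaks. C3-C4 rises to a double bond, and C2-C9 rises to a double bond. C4-C2 drops to a single bond, and N1-C10 drops to a single bond. One group differs: the cyclopropyl member has a three-membered carbon ring on N1, and the 3-pyridyl member has a six-membered ring containing one ring nitrogen, joined to N1 through a ring carbon that is separated from this nitrogen by one further ring carbon. On both sides of each reaction, the group sits on N1, an atom of the changing bond N1-C10. C9, C2 and C4 separate N1 from C3.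

What is compared throughout is the electronic reaction energy at B3LYP-D3(BJ)/def2-SVP; reaction energies are ranked with their signs, the more negative being the lower, and not ranked at 1.0 kcal/mol or less apart; the structures of reactants and products were optimised once, in the gas phase, and both media use them; both reaction energies are defined alike: the difference between the reactant and the product, each at its lowest located minimum, with the left-hand side subtracted. For the reaction energy in the gas phase the calculation returns -24.0 kcal/mol for the cyclopropyl member and -26.1 kcal/mol for the 3-pyridyl member: a difference of 2.1 kcal/mol, and the 3-pyridyl member lies lower. In a conductor-like polarizable continuum model of acetonitrile the cyclopropyl member shows a reaction energy of -24.0 kcal/mol, the 3-pyridyl member one of -26.7 kcal/mol; the 3-pyridyl member's reaction energy is the lower of the two, by 2.7 kcal/mol. The difference, the 3-pyridyl member's reaction energy less the cyclopropyl member's, is what a formal exchange would cost or give: the 3-pyridyl member's reaction forwards together with the cyclopropyl member's backwards. As the medium changes, the cyclopropyl member's reaction energy shifts by 0.0 kcal/mol, the 3-pyridyl member's by -0.6 kcal/mol; the difference reads -2.1 kcal/mol in the gas phase and -2.7 kcal/mol in the conductor-like model of acetonitrile and so changes by 0.6 kcal/mol. For 58 counted pairs from 63 reactions of the class, a reaction energy shifts by 0.8 kcal/mol in the median, a difference by 1.3 kcal/mol (sizes only); eight in ten differences change by 2.0 kcal/mol at most; for the 51 pairs that can be ranked in the gas phase, the ranking in the conductor-like model of acetonitrile is the same in 51, reversed in none and too close to call in none; this pair is one of the pairs counted for the class. On a further pair from this class, take the difference as it stands in the gas phase and use that value in the conductor-like model of acetonitrile: eight pairs out of ten stay within 2.0 kcal/mol; the lower member stays the lower in 51 of 51 pairs that can be ranked; for a single reaction energy the median shift, 0.8 kcal/mol, is not above the 1.3 kcal/mol by which a difference changes; agreement between the two settings is counted; the accuracy of the continuum model is a separate matter. In this pair the difference changes by 0.6 kcal/mol, within the rule's 2.0 kcal/mol; the ranking is the same both times: the 3-pyridyl member lies lower in the gas phase and in the conductor-like model of acetonitrile.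

How often such an estimate holds was counted on some computed cases of the class; for further cases it may hold less often.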